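The forecaster thought first of the aldehyde carbonyl. I write the whole drawing down: `C/[CH:8]=[CH:2]/[CH:6]=[CH2:1].COC(OC)[CH:3]=[O:7]>>COC(OC)[C@@H:3]1[C@H:8](C)[CH:2]=[CH:6][CH2:1][O:7]1`

The step drawn here, read from left to right, is a hetero-Diels-Alder reaction of a diene with a heterodienophile. Partner A is `[CH2:1]=[CH:6]/[CH:2]=[CH:8]/C`, which bears C1, C2, C6 and C8, and partner B is `COC([CH:3]=[O:7])OC`, which bears C3 and O7.

I read the structures before anything else. C8 is one end of the diene chain, and it bears the methyl group. C1 is the other end, a methylene end. C2 and C6 are the inner carbons. C3 is the carbonyl carbon of the other molecule, and it bears the dimethoxymethyl group. O7 is the carbonyl oxygen. Two bonds form: C8-C3 and C1-O7. I follow the product ring round: C3, C8, C2, C6, C1, O7, and back to C3. That is a six-membered ring with one oxygen in it. C3-O7 drops to a single bond. C8-C2 drops to a single bond. C6-C1 drops to a single bond. C2-C6 rises to a double bond. The path I follow is endo, with dimethoxymethyl as the reference group. That settles the drawing, and I move on.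

Now I retrace the forecast, one step at a time. The forecaster reasoned that partner B would be a modest dienophile. The two alkoxy groups should pull electron density away and lower its acceptor orbital somewhat. The methyl group should raise the donor orbital of partner A a little. Even so, an uncatalysed addition of a simple aldehyde to an unactivated diene should not come cheap. The forecaster judged the barrier from that balance.

Next come the lengths. The forecaster reasoned that the polarised carbonyl would make the two new bonds unequal. C8-C3 should be the shorter of the two at the transition state, and C1-O7 should be the longer. The forecaster assumed that the methyl group on C8 and the dimethoxymethyl group on C3 would stretch C8-C3 slightly. It then guessed a distance for each bond.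

One question remains, the place of the saddle point on the path. The forecaster pictured both bonds as roughly equally far on their way, with the double bonds shifted partway. It concluded that the transition state should be central.

I turn to the calculation. The level is ωB97M-V/def2-TZVP//B3LYP-D3(BJ)/def2-SVP in the gas phase, the energies are given in electronic energy and a barrier is counted from the separated molecules, unless something else is named.

How high is the climb? I split it into its parts. The 26.6 kcal/mol of electronic energy to distort partner A, the 14.8 kcal/mol of electronic energy to distort partner B and the electronic interaction energy of -23.8 kcal/mol between them add up to the barrier of 17.6 kcal/mol in electronic energy above the separated molecules at B3LYP-D3(BJ)/def2-SVP in the gas phase. For the height itself I take a barrier that comes to 23.2 kcal/mol in electronic energy above the separated molecules at ωB97M-V/def2-TZVP//B3LYP-D3(BJ)/def2-SVP in the gas phase. The blind forecast of 27.0 kcal/mol for the barrier in electronic energy above the separated molecules at ωB97M-V/def2-TZVP//B3LYP-D3(BJ)/def2-SVP in the gas phase came out 3.8 kcal/mol too high. The whole step comes with a -29.2 kcal/mol reaction energy in electronic energy between the separate, relaxed molecules of the two sides at ωB97M-V/def2-TZVP//B3LYP-D3(BJ)/def2-SVP in the gas phase.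

Does the path pass through one saddle point? The path has a single stage. The saddle point has a single imaginary frequency of 514i cm-1. Of the stretching of the two forming bonds in the imaginary mode, C8-C3 makes up 50%.

Now I go to the geometry, one bond at a time. The carbon-carbon contact comes to C8-C3 at 2.07 Å at the transition state. The forecast of 2.12 Å for C8-C3 came out 0.05 Å too long, which counts as a hit. I go round the ring to the oxygen end, and the optimised structure has C1-O7 at 2.00 Å. The forecast of 2.30 Å for C1-O7 came out 0.30 Å too long. The guess that C8-C3 would be the shorter of the two did not hold. For scale, I note C8-C3 at 1.54 Å at the product end of the path and C1-O7 at 1.41 Å.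

How far have the bonds come? Bond orders are Wiberg bond orders in the IAO basis and charges are IAO charges, at B3LYP-D3(BJ)/def2-SVP. The two new contacts carry a C8-C3 bond order of 0.45 at the transition state and a C1-O7 bond order of 0.38. Along the diene chain I read a C2-C6 bond order of 1.43, a C8-C2 bond order of 1.38 and a C6-C1 bond order of 1.46. The carbonyl shows a C3-O7 bond order of 1.44. C8-C3 stands at 47% of its change in bond order. C1-O7 stands at 38% of its change in bond order. The two forming bonds have made 42% of their change in bond order on average.

On the place along the path, the blind forecast that the transition state would be central holds: the saddle point is central.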